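Student: Which bonds change when this phenyl-bearing ring meets the alkyne, and what does the path look like?

Tutor: Let us start from the drawing, `c1ccc(-[c:3]2nc[cH:6][n:7][n:5]2)cc1.C[C:9]#[CH:4]>>C[c:9]1[cH:6]cn[c:3](-c2ccccc2)[cH:4]1.[N:7]#[N:5]`. In `c1ccc(-[c:3]2nc[cH:6][n:7][n:5]2)cc1` the phenyl group sits on C3, and C3 is bonded to N5 and to a second ring nitrogen. C6 carries a hydrogen and is bonded to N7, and N7 is bonded to N5. In `C[C:9]#[CH:4]` the methyl group sits on C9 and a hydrogen sits on C4. The bonds C3-C4 and C6-C9 form, and the bonds C3-N5 and N7-C6 break. N5 and N7 end up in `N#N`, and the ring of `Cc1ccnc(-c2ccccc2)c1` remains.

The step drawn here, read from left to right, is a Diels-Alder reaction of a triazine or pyridazine with an alkyne in which dinitrogen leaves in the same kinetic step. From the saddle point the path followed at this level leads down to the aromatic ring and N2 and passes the bicyclic adduct's geometry without stopping at a minimum.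

From the structures alone, the forecaster reasoned that the adduct across C3 and C6 was no resting point. It expected two stages through a single transition state: first the carbon-carbon bonds, then the loss of N5 and N7 on the same path. The forecaster mistook C3 for the most electrophilic carbon of the ring, which in this triazine is the CH next to C6, and reasoned that the phenyl group could hold extra charge at C3. It thought C4 the more nucleophilic end of the alkyne. C3-C4 should therefore be further advanced at the transition state, with C6-C9 closing afterwards. The forecaster judged the alkyne a poor partner, and it expected the barrier to pay for disrupting the six-membered ring. The forecaster pictured the leading bond about midway and the lagging bond early, and it concluded that the transition state would be central.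

Now let us follow the path. Barriers are counted from the complex of the two partners; unless something else is named they are given in electronic energy, in the gas phase, at B3LYP-D3(BJ)/def2-SVP. The bond orders are of Wiberg's kind, in the IAO basis.

Keep your eye on C3 and C6: at 1% of the stretch of the path in which the bonds change the electronic energy at B3LYP-D3(BJ)/def2-SVP in the gas phase is 17.6 kcal/mol above the complex of the two partners, with C3-C4 at 2.47 Å (bond order 0.09), C6-C9 at 2.50 Å (0.08), C3-N5 at 1.36 Å (1.33), N7-C6 at 1.34 Å (1.42).

Where does the transition state lie? The transition state comes at 18% of the stretch of the path in which the bonds change. The blind forecast that the transition state would be central does not hold: the four forming and breaking bonds have made 21% of their change in bond order at the transition state, on average: by that measure (under 40% early, over 60% late) it is early; where it lies on the way, in per cent of the stretch, is another measure.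

How high is that saddle point? The calculation offers a barrier in electronic energy above the complex of the two partners at ωB97M-V/def2-TZVP//B3LYP-D3(BJ)/def2-SVP in the gas phase that comes to 29.1 kcal/mol. Beside it stands a barrier in electronic energy above the complex of the two partners at B3LYP-D3(BJ)/def2-SVP in the gas phase that comes to 28.0 kcal/mol. The blind forecast of 29.0 kcal/mol for the barrier in electronic energy above the complex of the two partners at B3LYP-D3(BJ)/def2-SVP in the gas phase was 1.0 kcal/mol too high, which counts as a hit.

Do the two new bonds change together or one after the other? The blind forecast that C3-C4 would change before C6-C9 along the path does not hold: along the path C6-C9 and C3-C4 change together. Now take the two bonds that break: along the path N7-C6 and C3-N5 change together. At C3 the forming bond and the breaking bond can be set side by side: C3-C4 is half changed at 31% of the stretch of the path in which the bonds change, and C3-N5 is half changed at 67% of that stretch.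

And the shape of the whole path? The blind forecast that the path would run in two stages holds: the path runs in two stages through a single transition state, with no minimum between them.

Return now to C3-N5 and N7-C6: at 51% of the stretch of the path in which the bonds change the electronic energy at B3LYP-D3(BJ)/def2-SVP in the gas phase is 14.8 kcal/mol below the complex of the two partners, with C3-C4 at 1.55 Å (bond order 0.98), C6-C9 at 1.52 Å (0.98), C3-N5 at 1.56 Å (0.85), N7-C6 at 1.54 Å (0.88).

At 51% of that stretch the path is not yet at its end: the energy there lies 77.2 kcal/mol above the minimum at the product end of the path. The step carries a reaction energy in electronic energy between the minima at the two ends of the path at B3LYP-D3(BJ)/def2-SVP in the gas phase that comes to -92.0 kcal/mol.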